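Which bonds have to be made and which broken in `C[C:2]1=[CH:9][CH:5]=[CH:6]C1.C[CH:3]=[O:1]>>C[C@@:2]12C[C@@H:6]([CH:5]=[CH:9]1)[O:1][C@H:3]2C`?

The step drawn here, read from left to right, is a hetero-Diels-Alder reaction of a diene with a heterodienophile.

Two bonds form: C2-C3 and C6-O1. C3-O1 drops to a single bond. C2-C9 and C5-C6, the two double bonds of the ring, each drop to a single bond, and C9-C5 rises to a double bond. No bond comes apart outright; these four other changes are changes of order.

What are the two molecules? The diene is a methylcyclopentadiene, a ring of five carbon atoms. Its four alkene carbons run C2, C9, C5, C6, and a methylene group links C6 back to C2. The partner is acetaldehyde, with C3 as its carbonyl carbon and O1 as its carbonyl oxygen.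

What sits at the reacting atoms? C2 carries a methyl group, while C6 at the other end of the diene carries a hydrogen. C9 and C5 each carry a hydrogen too. C3 carries a methyl group and a hydrogen, and O1 carries no substituent. The new carbon-carbon bond therefore joins the two methyl-bearing carbons, and the new carbon-oxygen bond joins the oxygen to the hydrogen-bearing end of the diene.

What is new in the product? It has a six-membered ring of C2, C3, O1, C6, C5 and C9, bridged by the methylene group between C2 and C6. C2 is now a quaternary carbon, and stereocentres are drawn at C2, C3 and C6.

What shape does the saddle point take? There the reacting atoms form a ring of six atoms, and the transition state is endo.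

Gas phase, electronic energies, barriers from the separated molecules; the geometries come from B3LYP-D3(BJ)/def2-SVP. From M06-2X/def2-TZVP to ωB97M-V/def2-TZVP this step's barrier goes from 21.8 kcal/mol to 21.3 kcal/mol: by -0.5 kcal/mol. That move has a median of -0.2 kcal/mol in its class (638 steps computed alike) and runs from -1.2 kcal/mol to +0.8 kcal/mol in eight of ten: this step lies inside that span. A small median move, -0.2 kcal/mol: on a next step of this class computed alike allow for 1.0 kcal/mol around the barrier at M06-2X/def2-TZVP with the median added: so near the sum came to the barrier at ωB97M-V/def2-TZVP in eight of ten or more of these steps. For this step too the sum came within the allowance: 21.6 kcal/mol, 0.3 kcal/mol from its barrier at ωB97M-V/def2-TZVP.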